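`[Pd+:2]([c:5]1ncc(cc1Cn1c2c(c(c1C(=O)O)-c1ccc[nH]c1=O)cc(c(F)c2)C)F)(<-[OH:3][B-:6]1(OCCO1)[c:4]1ccc(cc1)F)<-[P:1](C)(C)C`

Next to Pd2 sit three groups: a phosphine through P1, a fluoropyridine ring through C5, and the hydroxy oxygen O3, which also holds B6. Beside C5, a methylene link leads to the nitrogen of an indole that carries a carboxylic acid, a pyridone ring, a fluorine and a methyl group. We put the whole step on the board: `[Pd+:2]([c:5]1ncc(cc1Cn1c2c(c(c1C(=O)O)-c1ccc[nH]c1=O)cc(c(F)c2)C)F)(<-[OH:3][B-:6]1(OCCO1)[c:4]1ccc(cc1)F)<-[P:1](C)(C)C>>[Pd:2](<-[P:1](C)(C)C)(<-[OH:3][B:6]1OCCO1)([c:5]1ncc(cc1Cn1c(C(=O)O)c(-c2ccc[nH]c2=O)c2cc(c(F)cc12)C)F)[c:4]1ccc(F)cc1`. Behind both energies and geometries stands OrbMol v2, which is a neural network potential. Besides O3, B6 carries the two oxygens of an ethylene glycol ring and, through C4, a fluorophenyl ring, and this ring is the group that moves. The drawing shows a transmetalation from boron to palladium. The phosphine is trimethylphosphine, bound through P1, and Pd2-C4 forms and C4-B6 breaks. The drawing puts a positive charge on Pd2 and a negative charge on B6, and after the step it shows neither.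

Three questions stand on the board. Where does C4 sit at the start, how far has it travelled at the saddle point, and which atoms face each other on Pd2 there? C4 already touches Pd2 at the start, though the drawing shows no bond between the two. Pd2-C4 is 2.40 Å before the step, 2.17 Å at the transition state and 2.07 Å after the step. C4-B6 moves from 1.64 Å before the step to 2.07 Å in the transition structure. At the saddle point the four atoms on Pd2 pair off, C4 across from P1 and O3 across from C5. We now follow the atoms that stay behind. Pd2-O3 passes from 2.14 Å before the step to 2.17 Å at the saddle point. B6-O3 goes from 1.53 Å before the step to 1.44 Å in the transition state and to 1.38 Å after the step. The total of the angles between the oxygens at B6 reads 343° in the transition structure, against 324° before the step and 360° after the step. On the metal we read two further values. Pd2-P1 goes from 2.24 Å before the step to 2.30 Å at the saddle and to 2.36 Å after the step. The angle C5-Pd2-C4 reads 91° in the transition structure, against 106° before the step and 85° after the step. The potential aims to copy ωB97M-V in def2-TZVPD. We turn to the energies. The zero is the starting minimum, with gas-phase electronic energy. The step asks for a climb of 15.3 kcal/mol to the saddle point. The path started from a single starting conformer. The second minimum sits 5.9 kcal/mol above the first, and we read a return barrier of 9.4 kcal/mol. No further arrangement of the groups round palladium was computed.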